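The forecaster could see the drawn step and what was asked of it: `c1(SCc2c(F)cccc2Cl)nc2CCC[C@]([c:8]3[cH:9][c:1](OC)c(cc3)Cl)(c2n1-c1ccc(F)cc1)C.[CH3:4]>>CO[C:1]1=C(Cl)C=C[C:8]([C@@]2(c3n(c(nc3CCC2)SCc2c(cccc2Cl)F)-c2ccc(F)cc2)C)[C@@H:9]1[CH3:4]`. It could see no number of the calculation, and the barrier and the bond lengths had to come from the drawing alone. The drawing shows an addition of a small carbon radical to a carbon of a six-membered aromatic ring. In the drawing, C9 is the ring carbon with a hydrogen on it, set between C1, which carries the methoxy group, and C8, which carries the quaternary carbon of the fused ring system. The methyl carbon is C4. In the product C9 bears both that hydrogen and C4, the new bond is C9-C4, and C9-C8 and C1-C9 are drawn as single bonds. The unpaired electron is drawn on C8.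

The forecaster expected the barrier to sit close to that of a methyl radical adding to plain benzene. It reasoned that the methyl radical was unselective and nearly neutral in polarity. It expected the large alkyl group on C8 and the twisted ring units behind it to get in the way of the incoming methyl and raise that figure. The forecaster reasoned that alkyl substitution at C8 and the oxygen lone pair at C1 would stabilise the developing radical. It also assumed that attraction between the methyl and the large substrate would lower the energy against the separate molecules. These effects should largely cancel the cost of the neighbouring groups and leave a barrier just over the benzene value. The forecaster reasoned that an addition giving off energy would have C9-C4 long at the saddle point. It thought the groups beside C9 would keep that bond at the long side of the usual range.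

Now the calculation. Gas-phase electronic energy is meant, counted from the separate molecules. A neural network potential named OrbMol v2 yielded geometries and energies. The calculation gives the step a barrier of 7.2 kcal/mol. The blind forecast of 9.0 kcal/mol for the barrier lies 1.8 kcal/mol over the calculated value. Across the whole step there is a reaction energy of -16.6 kcal/mol between the separated, relaxed molecules of both sides. The path started from a single initial conformer.

The ring bonds beside C9 are the next thing to look at. The reactant has C9-C8 of length 1.39 Å at the start of the path and a C1-C9 distance of 1.39 Å at the start of the path. The transition state has a C9-C8 length of 1.42 Å at the saddle and a C1-C9 distance of 1.42 Å at the transition state. The product has C9-C8 at 1.51 Å at the path's end and a C1-C9 distance of 1.50 Å in the path's last minimum. For the bond being made, the product has C9-C4 of length 1.55 Å in the path's last minimum, and the calculation sets beside it a C9-C4 distance of 2.17 Å at the transition state. The guess of 2.27 Å for C9-C4 is 0.10 Å longer than the calculated value. The potential approximates ωB97M-V/def2-TZVPD. To match DFT on like steps, the energy of the separated reactants was raised by four tenths of a kcal/mol.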